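Which groups sit at the reacting atoms of `COC(=O)[N:9]=[N+:1]=[N-:7].C/[CH:5]=[CH:8]\C1OCCO1>>COC(=O)[N:9]1[N:1]=[N:7][C@@H:5](C)[C@H:8]1C1OCCO1`? In the azide, N9 carries an ester group, and N1 joins it to the terminal N7. In the alkene, C5 bears a methyl group, while C8 bears the acetal carbon of a five-membered ring with two oxygen atoms. The methyl group and that ring stand cis across the double bond.

Which bonds must change? N9-C8 forms and N7-C5 forms, and these two new bonds close a ring of five atoms. C8-C5 drops to a single bond, and N9-N1 drops to a single bond. The step drawn here, read from left to right, is a 1,3-dipolar cycloaddition of an azide to an alkene.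

How high should the climb be, judging from these structures? The forecaster reasoned that the ester group on N9 would lower the empty orbital of the azide. It expected the filled orbital of the alkene to pair with that empty orbital, and it thought this pairing should put the barrier below that of a plain alkyl azide with a plain alkene. The forecaster judged that the two substituents on the alkene would take back part of that gain. It assumed that the barrier would be the cost of bending the azide and pyramidalizing C5 and C8.

And what should the step release? The forecaster expected the trade of two pi bonds for two sigma bonds to release much energy. It also expected the new ring and the lost azide character to take some of that back.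

How high is the barrier in the calculation? The setting, unless another is named: electronic energy, ωB97M-V/def2-TZVP//B3LYP-D3(BJ)/def2-SVP, the gas phase, with a barrier measured from the separated molecules. The saddle point comes with a barrier of 19.3 kcal/mol at ωB97M-V/def2-TZVP//B3LYP-D3(BJ)/def2-SVP in the gas phase, in electronic energy, above the separated molecules. The blind forecast of 19.0 kcal/mol for the barrier in electronic energy above the separated molecules at ωB97M-V/def2-TZVP//B3LYP-D3(BJ)/def2-SVP in the gas phase proved 0.3 kcal/mol too low, which counts as a hit.

What happens when the bare electronic energy gives way to other kinds of energy? Zero-point energy is the energy of vibration that a molecule keeps even in its lowest state. With that term the calculation reaches a barrier of 20.6 kcal/mol at ωB97M-V/def2-TZVP//B3LYP-D3(BJ)/def2-SVP in the gas phase, in electronic energy with zero-point energy, above the separated molecules. Enthalpy brings a barrier of 20.0 kcal/mol at ωB97M-V/def2-TZVP//B3LYP-D3(BJ)/def2-SVP in the gas phase, in enthalpy, above the separated molecules. Free energy brings a barrier of 34.5 kcal/mol at ωB97M-V/def2-TZVP//B3LYP-D3(BJ)/def2-SVP in the gas phase, in free energy (harmonic, 1 atm), above the separated molecules. Treating the low modes after Grimme brings a barrier of 34.9 kcal/mol at ωB97M-V/def2-TZVP//B3LYP-D3(BJ)/def2-SVP in the gas phase, in free energy (low modes after Grimme, 1 atm), above the separated molecules. A change of standard state brings a barrier of 32.6 kcal/mol at ωB97M-V/def2-TZVP//B3LYP-D3(BJ)/def2-SVP in the gas phase, in free energy (harmonic, 1 M), above the separated molecules. With the low modes and that standard state, the calculation has a barrier of 33.0 kcal/mol at ωB97M-V/def2-TZVP//B3LYP-D3(BJ)/def2-SVP in the gas phase, in free energy (low modes after Grimme, 1 M), above the separated molecules.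

What do other levels make of the same structures? One set of structures, the saddle point and the minima on both sides as optimised at B3LYP-D3(BJ)/def2-SVP, gives a barrier in electronic energy above the separated molecules in the gas phase of 10.8 kcal/mol at B3LYP-D3(BJ)/def2-SVP, 14.9 kcal/mol at M06-2X/6-31G(d), 21.8 kcal/mol at M06-2X/def2-TZVP, 11.5 kcal/mol at PBE0-D3(BJ)/def2-SVP and 19.3 kcal/mol at ωB97M-V/def2-TZVP. Starting from the level of the geometries, from B3LYP-D3(BJ)/def2-SVP to M06-2X/6-31G(d)//B3LYP-D3(BJ)/def2-SVP the barrier, counted from the separated molecules, rises by 4.1 kcal/mol; both barriers are in electronic energy in the gas phase. Likewise, from B3LYP-D3(BJ)/def2-SVP to M06-2X/def2-TZVP//B3LYP-D3(BJ)/def2-SVP the barrier, counted from the separated molecules, rises by 11.0 kcal/mol; both barriers are in electronic energy in the gas phase. The third comparison is that from B3LYP-D3(BJ)/def2-SVP to PBE0-D3(BJ)/def2-SVP//B3LYP-D3(BJ)/def2-SVP the barrier, counted from the separated molecules, moves by 0.7 kcal/mol: the two values count as about the same; both barriers are in electronic energy in the gas phase.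

Where does the step lead? The path shows a -29.2 kcal/mol reaction energy at ωB97M-V/def2-TZVP//B3LYP-D3(BJ)/def2-SVP in the gas phase, in electronic energy, between the minima at the two ends of the path. It also shows a -24.8 kcal/mol reaction energy at B3LYP-D3(BJ)/def2-SVP in the gas phase, in electronic energy, between the minima at the two ends of the path. The separate molecules give a -33.8 kcal/mol reaction energy at ωB97M-V/def2-TZVP//B3LYP-D3(BJ)/def2-SVP in the gas phase, in electronic energy, between the separate, relaxed molecules of the two sides. The blind forecast of -31.0 kcal/mol for the reaction energy in electronic energy between the separate, relaxed molecules of the two sides at ωB97M-V/def2-TZVP//B3LYP-D3(BJ)/def2-SVP in the gas phase proved 2.8 kcal/mol too high.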